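`C=[C:9]=[C:5](C)/[N:2]=[C:6](\C)O`

Two methyl groups sit on the reacting atoms of this step, one on C5 and one on C6; C6 also bears a hydroxyl group, and C9 carries a methylene end through a double bond: `C=[C:9]=[C:5](C)/[N:2]=[C:6](\C)O>>C=[C:9]1[C:5](C)=[N:2][C:6]1(C)O`. A carbon-carbon bond forms, a carbon-nitrogen single bond becomes a double bond, a carbon-carbon double bond becomes a single bond and a carbon-nitrogen double bond becomes a single bond: this pattern the step shares with the other members of its class, steps that start from one molecule, all from a public data set, all recomputed alike. The class takes in which changing bonds share an atom and leaves out all else in a structure; in size the members go up to 10 non-hydrogen atoms.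

What is the starting molecule? It is one open chain with no ring and no formal charge. C9 is the central carbon of an allene, double-bonded to the methylene end on one side and to C5 on the other. C5 is singly bonded to N2, and N2 is double-bonded to C6. The four reacting atoms run in the order C9, C5, N2, C6, with a double bond at each end of the run and a single bond in the middle.

Which bonds change, and between which atoms? The two ends of the run are joined: the new bond C6-C9 forms. C5-C9 drops to a single bond, C6-N2 drops to a single bond, and C5-N2 rises to a double bond.

What is new in the product? It holds a four-membered ring. C9 is now a ring carbon with its methylene outside the ring. C5 bears its methyl group beside a ring double bond to N2. C6 now has four single bonds: to N2, C9, the methyl group and the hydroxyl group.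

Geometries from B3LYP-D3(BJ)/def2-SVP; on them electronic energies in the gas phase, barriers from the minimum at the reactant end of the path. This step's barrier is 35.4 kcal/mol at M06-2X/def2-TZVP and 32.9 kcal/mol at ωB97M-V/def2-TZVP: it moves by -2.5 kcal/mol. Its class, 289 steps computed alike, has a median of -2.1 kcal/mol for that change, with eight of ten from -2.8 kcal/mol to -1.5 kcal/mol: this step lies inside that span. For a next step of this class computed alike: add the class's median to the barrier at M06-2X/def2-TZVP and allow for 0.7 kcal/mol: in eight of ten or more of these steps the sum lay that near the barrier at ωB97M-V/def2-TZVP. Two distances for this step: 2.5 kcal/mol between its barriers at M06-2X/def2-TZVP and at ωB97M-V/def2-TZVP as they stand, 0.4 kcal/mol once the median is added (33.3 kcal/mol): the latter is within the allowance. The 289 steps counted include this step.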